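The bonds to be made and broken are named by the labels of `CO[C:2](=[S:5])[O:9][c:8]1ccc(-c2cccc(C#N)c2)cc1>>CO[C:2]([S:5][c:8]1ccc(-c2cccc(C#N)c2)cc1)=[O:9]`: C8-S5 forms and C8-O9 breaks. As drawn, from left to right, this step is a 1,3 shift of an aryl group from oxygen to sulfur in O-aryl thiono compounds.

On the left stands a thionocarbonate ester. Its central carbon, C2, bears a methoxy group, a double bond to S5 and a single bond to O9. O9 bridges C2 and C8, and S5 is a terminal atom with C2 as its one partner. C8 belongs to a benzene ring. Opposite C8, in the para position of that ring, a second benzene ring is attached through a carbon-carbon bond, and this second ring carries a cyano group meta to the link between the rings. On the right stands a thiocarbonate ester, an isomer of the reactant and, like it, a neutral molecule. In this product S5 is the bridge between C2 and C8, and O9 is the terminal atom with C2 as its one partner. C8 passes from O9 to S5: the ring carbon that is bonded to oxygen on the reactant side is bonded to sulfur on the product side. At the central carbon the drawing shows an exchange of bond types. O9-C2 rises to a double bond. C2-S5 drops to a single bond. The central carbon carries the methoxy group and bears no hydrogen. C8 also bears no hydrogen: its neighbours are two ring carbons, each carrying one hydrogen, and the heteroatom of the bond in question.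

The comparison is of electronic energies in the gas phase; one set of geometries, optimised at B3LYP-D3(BJ)/def2-SVP, serves both levels; reaction energies are differences between the reactant and the product, each at its lowest located minimum. From B3LYP-D3(BJ)/def2-SVP to ωB97M-V/def2-TZVP this step's reaction energy goes from -13.1 kcal/mol to -14.9 kcal/mol: a shift of -1.8 kcal/mol. Among the 253 steps counted for this class, the shift has a median of -1.4 kcal/mol, eight of ten from -1.9 kcal/mol to -1.0 kcal/mol; among those counted, this step lies inside that span. For a further step of this class, the estimate of the reaction energy at ωB97M-V/def2-TZVP is the value at B3LYP-D3(BJ)/def2-SVP less 1.4 kcal/mol, allowing 0.5 kcal/mol, that span's farthest reach from its median; such a margin covers the move from one level to the other and says nothing of the error left at the second. Worked on this step, -13.1 kcal/mol less 1.4 kcal/mol makes -14.5 kcal/mol; at ωB97M-V/def2-TZVP the calculation gives -14.9 kcal/mol; the difference, 0.4 kcal/mol, is inside the margin; without the median shift the two values lie 1.8 kcal/mol apart.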